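Look at the groups that sit on the reacting atoms in this drawing: `C/[N:9]=[N+:7](\C)[N-:3]c1ccccc1.FC(F)(F)[C:2]#[CH:1]>>C[N:9]1[N:7](C)[N:3](c2ccccc2)[CH:1]=[C:2]1C(F)(F)F`. The step drawn here, read from left to right, is a 1,3-dipolar cycloaddition of an azimine to an alkyne. What does the azimine carry? Its chain of three nitrogens runs N9, N7, N3. N9 bears a methyl group and is drawn with a double bond to N7. N7, the middle atom, bears a second methyl group and a formal positive charge. N3 bears a phenyl ring and a formal negative charge, and a single bond joins it to N7. And the alkyne? C1 and C2 share the triple bond. C1 bears one hydrogen. C2 bears the trifluoromethyl group, so three fluorines stand on the carbon right next to a reacting atom. Which bonds have to change? Read both sides of the arrow. N9-C2 forms, and N3-C1 forms. Mind the pairing: N9, the end of the chain with the methyl group, is bonded to the carbon with the trifluoromethyl group, and N3, the end with the phenyl ring, is bonded to the carbon with the hydrogen. N9-N7 drops to a single bond. C2-C1 drops to a double bond. What about N7-N3? You see it drawn as a single bond on both sides of the arrow. And the formal charges on N7 and N3? The right-hand side carries neither of them. What is new in the product? It is a five-membered ring that holds all three nitrogens and both carbons of the former alkyne, and every group named above stays on its atom. Counted from the separated molecules; in this class two molecules meet at the saddle point; all at B3LYP-D3(BJ)/def2-SVP in the gas phase, the geometries and harmonic frequencies too. Vibrations keep half a quantum each even at absolute zero: the zero-point energy; its change on the way to the saddle point goes into the barrier. A correction of +0.8 kcal/mol leads from 6.7 kcal/mol in electronic energy to 7.5 kcal/mol with zero-point energy. Four in five of 338 counted reactions of the class show a correction from +0.7 kcal/mol to +1.3 kcal/mol, median +1.0 kcal/mol. A margin of 0.3 kcal/mol around the electronic barrier plus 1.0 kcal/mol took in at least four in five of these reactions: keep it for a further reaction. 6.7 kcal/mol plus 1.0 kcal/mol makes 7.7 kcal/mol; computed: 7.5 kcal/mol; the gap, 0.2 kcal/mol, lies inside the margin.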